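How high is the barrier to swinging one ring system past the other in this compound? Here is the drawing: `c1c[c:4]([CH3:10])[c:9](-[c:6]2[c:2]([NH2:1])nc3nc(C4CC4)ncc3[cH:3]2)[cH:5]c1`. A neural network potential named OrbMol v2 provided both geometries and energies. The bond C9-C6 links a benzene ring to a fused pair made of a pyridine ring and a pyrimidine ring. C6 belongs to the pyridine ring, and the pyrimidine ring carries a cyclopropyl group at its far end, well away from the moving part. The step is a biaryl-type turn through the plane. Everything of interest sits on the atoms flanking that bond. Of the four atoms beside the axis, C2 bears an amino group, C3 bears a hydrogen, C4 bears a methyl group and C5 bears a hydrogen. The named hydrogens to follow are H10 on the methyl group, H3 on C3, H5 on C5 and H1 on N1. Start and end are drawn alike, and the whole step is a rotation with every bond kept intact.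

The drawing leaves several things open. How far do the two ring planes come together on the way over? Which edge of the benzene ring passes which edge of the pyridine ring? How tight do the named hydrogens get at the crossing? Does the link itself give way, and do the angles at C9 open? Does the amino group hold still during the passage? And do the two ends sit level in energy?

Take the rings first. The angle between the two ring planes reads 7° at the top, against about 75° at the outset and about 80° at the finish. At the top C4 faces C3 and C5 faces C2, and at the top the torsion C4-C9-C6-C2 comes to 172°. Now the hydrogens at each edge. Where C4 passes C3, H10···H3 closes to 1.91 Å at the top. At the top, where C5 meets C2, H5···H1 is down to 1.80 Å. The frame around the link tells the next part of the story. At the top C9-C6 stands at 1.50 Å; it is 1.49 Å at the outset and 1.49 Å at the finish. At the outset the angle C4-C9-C6 is 120°, at the top 123°, at the finish 120°. A turn about C2-N1 comes with the motion. The potential was fitted to ωB97M-V with def2-TZVPD. With the shape in hand, we can turn to the energies. The measure is gas-phase electronic energy, from the starting minimum. The swing meets a barrier of 18.4 kcal/mol. The barrier rests on one starting conformer. The end lies at 0.0 kcal/mol against the start, which counts as level. A second flat form, C4 beside C2, was left out.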